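`[H]/[N:2]=[C:3](/C)[CH:4]=[C:7]=O`

Which bonds have to be made and which broken among N2, C3, C4 and C7 as you go through this step, `[H]/[N:2]=[C:3](/C)[CH:4]=[C:7]=O>>C[C@:3]12[C:7](=O)[C@H:4]1[NH:2]2`? In this step, as in every member of its class, a carbon-carbon bond forms, a carbon-nitrogen bond forms, a carbon-carbon double bond becomes a single bond and a carbon-nitrogen double bond becomes a single bond; the members are steps that start from one molecule, all from a public data set and recomputed here. Of a structure only the changing bonds, and which of them have an atom in common, decide on membership; 9 non-hydrogen atoms is the largest member's size.

Take the reactant, and you see an open-chain molecule with no ring: an imine joined to a ketene. N2 carries a hydrogen and is double-bonded to C3. C3 carries a methyl group and is singly bonded to C4. C4 carries a hydrogen and is double-bonded to C7, and C7 is double-bonded to oxygen. What has to be made? Two new bonds, C3-C7 and C4-N2, and each joins a pair of atoms with a neighbour in common: C3 and C7 are both bonded to C4, while C4 and N2 are both bonded to C3. What has to be broken? As drawn, you lose no bond outright: C4-C7 drops to a single bond, and C3-N2 drops to a single bond. And what do you end up with? A bicyclic ketone: one three-membered ring of C3, C4 and N2 and another of C3, C4 and C7, with C3-C4 as the bond they share. C3 now bears four non-hydrogen neighbours, N2 is a ring nitrogen with its hydrogen, C4 is a ring carbon with its hydrogen, and C7 is the ring's carbonyl carbon.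

Electronic energies in the gas phase, barriers from the minimum at the reactant end of the path; both levels on geometries from B3LYP-D3(BJ)/def2-SVP. Between B3LYP/def2-SVP and B3LYP-D3(BJ)/def2-SVP this step's barrier moves by +0.2 kcal/mol: from 79.4 kcal/mol to 79.6 kcal/mol. In its class, 91 steps computed alike, the same change comes to -0.4 kcal/mol in the median and to between -1.6 kcal/mol and +0.5 kcal/mol in eight of ten: this step lies inside that span. A small median move, -0.4 kcal/mol: the allowance is what to mind; what carries over to a next step computed alike is the barrier at B3LYP/def2-SVP plus the class's median, with an allowance of 1.2 kcal/mol, as an estimate of the barrier at B3LYP-D3(BJ)/def2-SVP: in the class itself that held for eight of ten or more of the steps. This step's own barriers, 79.4 kcal/mol at B3LYP/def2-SVP and 79.6 kcal/mol at B3LYP-D3(BJ)/def2-SVP, differ by 0.2 kcal/mol; the sum with the median, 79.0 kcal/mol, is 0.6 kcal/mol off, within the allowance; on this step the median added makes the miss larger, not smaller. This step belongs to the 91 steps counted.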